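Which bonds are new and which are gone in the step `FC[C:4](CF)=[O+:2][O-:7].C[OH:5]>>C[O:5][C:4](CF)(CF)[O:2][OH:7]`?

Two fluoromethyl groups sit on C4 of the carbonyl oxide `[O-][O+]=C(CF)CF`, each with one fluorine atom, and a methyl group and H5 sit on O5 of methanol, `CO`. The step drawn here, read from left to right, is an addition of the O-H bond of a single water or alcohol molecule across a carbonyl oxide, computed in the gas phase.

On the reactant side, C4 is doubly bonded to O2, which bears a formal positive charge, and O7 at the end of the chain bears a formal negative charge. The product side holds one neutral molecule, the hydroperoxide `C[O:5][C:4](CF)(CF)[O:2][OH:7]`. The C4-O5 bond is new and joins the methanol oxygen to the former carbonyl oxide carbon. The O7-H5 bond is new as well, and the O5-H5 bond is gone: H5 passes from O5 to O7. C4-O2 drops to a single bond. C4 now carries a methoxy group, O2 and the two fluoromethyl groups, and O7 ends the chain as its hydroxyl oxygen.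

Both levels are run on one set of geometries, from B3LYP-D3(BJ)/def2-SVP; by reaction energy is meant the difference between the separate, relaxed molecules of the two sides; electronic energies in the gas phase are used throughout. This step's reaction energy is -51.0 kcal/mol at M06-2X/def2-TZVP and -48.6 kcal/mol at ωB97M-V/def2-TZVP: a shift of +2.4 kcal/mol. Over 95 counted steps of this class, the median shift is +1.6 kcal/mol, with eight of ten between +0.5 kcal/mol and +2.2 kcal/mol; this step, one of those counted, lies over that span. Given a further step of the class, its reaction energy at M06-2X/def2-TZVP plus 1.6 kcal/mol stands for the one at ωB97M-V/def2-TZVP, allowing 1.1 kcal/mol (how far that span reaches from its median); that margin is on the change of level alone. Worked on this step, -51.0 kcal/mol plus 1.6 kcal/mol makes -49.4 kcal/mol; at ωB97M-V/def2-TZVP the calculation gives -48.6 kcal/mol; the two values lie 0.8 kcal/mol apart, inside the margin; a step beyond the span's end nearer the median can still lie inside the margin, which is the span's longer side.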